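`C/[CH:1]=[CH:5]/[CH:4]=[CH:2]/C#N.N#C[C:6]#[CH:8]`

A methyl group sits on C1 and a cyano group on C2, the two terminal carbons of the conjugated chain of `C/[CH:1]=[CH:5]/[CH:4]=[CH:2]/C#N`. Between them stand C5 and C4, each carrying one hydrogen, and the chain holds two carbon-carbon double bonds, C1-C5 and C4-C2, joined by the single bond C5-C4. The other molecule, `N#C[C:6]#[CH:8]`, has a carbon-carbon triple bond, C8-C6, with a cyano group on C6 and one hydrogen on C8. A cyano group therefore stands directly on one reacting carbon of each molecule. The step as drawn is `C/[CH:1]=[CH:5]/[CH:4]=[CH:2]/C#N.N#C[C:6]#[CH:8]>>C[C@@H:1]1[CH:5]=[CH:4][C@H:2](C#N)[C:6](C#N)=[CH:8]1`. As drawn, from left to right, this step is a Diels-Alder reaction with an alkyne as the dienophile.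

Two new carbon-carbon single bonds form. C1-C8 joins the methyl-bearing end of the chain to the hydrogen-bearing alkyne carbon, and C2-C6 joins the cyano-bearing end of the chain to the cyano-bearing alkyne carbon. In the same step, C1-C5 and C4-C2 each drop to a single bond, C5-C4 rises to a double bond, and C8-C6 changes from a triple bond to a double bond. No bond breaks outright, and the methyl group and the carbon-nitrogen triple bonds of both cyano groups are outside these changes. At the saddle point, the reacting atoms C1, C5, C4, C2, C6 and C8 form a ring of six atoms. The product `C[C@@H:1]1[CH:5]=[CH:4][C@H:2](C#N)[C:6](C#N)=[CH:8]1` has a new six-membered carbocycle with double bonds at C5-C4 and C8-C6. C1 now bears the methyl group and one hydrogen, C2 bears a cyano group and one hydrogen, and both are stereocentres as drawn. C6 carries the second cyano group next to C2, and C8 carries its hydrogen next to C1.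

Barriers from the separated molecules, in electronic energy, in the gas phase, on geometries optimised at B3LYP-D3(BJ)/def2-SVP. The barrier of this step: 16.3 kcal/mol at B3LYP-D3(BJ)/def2-SVP; 19.1 kcal/mol at B3LYP-D3(BJ)/def2-TZVP; the move, +2.8 kcal/mol. That move has a median of +2.5 kcal/mol in its class (78 steps computed alike) and runs from +1.6 kcal/mol to +3.1 kcal/mol in eight of ten: this step lies inside that span. The barrier at B3LYP-D3(BJ)/def2-SVP with the class's median added came within 0.9 kcal/mol of the barrier at B3LYP-D3(BJ)/def2-TZVP in eight of ten or more of these steps: allow for as much on a next step of the class. For this step the sum is 18.8 kcal/mol and the barrier at B3LYP-D3(BJ)/def2-TZVP 19.1 kcal/mol: 0.3 kcal/mol apart, within the allowance.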